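`CC[C@@H]1[C@@H](C=O)[C@H:2]2[N:9]=[N:5][C@:6]1(C)[N:3]=[N:4]2>>CC[C@@H]1[C@@H](C=O)[CH:2]=[N:9][N:5]=[C:6]1C.[N:4]#[N:3]`

`CO[C@@H]1[C@@H](C=O)[C@H:2]2[N:9]=[N:5][C@:6]1(C)[N:3]=[N:4]2>>CO[C@@H]1[C@@H](C=O)[CH:2]=[N:9][N:5]=[C:6]1C.[N:4]#[N:3]`

The two reactions drawn here belong to one class: read from left to right, each is a retro-Diels-Alder loss of dinitrogen from the bridged adduct of an azine and an alkene or allene.

The ethyl member and the methoxy member differ at one place: a ring carbon carries an ethyl group in the ethyl member and a methoxy group in the methoxy member, and nothing else in the drawings differs. Each starting molecule is a bicycle with bridgehead carbons C2 and C6; C2 bears a hydrogen and C6 a methyl group. The bridgeheads are joined by a double-bonded pair of nitrogens, N3 and N4, by a second such pair, N9 and N5, and by a pair of saturated ring carbons. The changed group stands on the saturated carbon bonded to C6, one bond away from a reacting atom, and that carbon keeps all its bonds. The other saturated carbon, bonded to C2, carries an aldehyde group. In both reactions C6-N3 and N4-C2 break, and N3 and N4 leave as dinitrogen, where N3-N4 rises to a triple bond. C6-N5 and C2-N9 each rise to a double bond, and N9-N5 drops to a single bond. The other product is a six-membered ring of four carbons and two adjacent nitrogens, carrying the methyl group, the aldehyde group and the ethyl or methoxy group.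

Which barrier is the lower is said only for gaps over 1.0 kcal/mol; the zero of both barriers is the reactant at its lowest located minimum; all barriers here are electronic energies from one level, B3LYP-D3(BJ)/def2-SVP; no structure is optimised anew in the solvent model: the geometries are the gas-phase ones. In the gas phase the barrier is 9.7 kcal/mol for the ethyl member and 8.5 kcal/mol for the methoxy member, a gap of 1.2 kcal/mol with the methoxy member as the lower. The ethyl member's barrier stands at 9.8 kcal/mol and the methoxy member's at 8.6 kcal/mol in a conductor-like polarizable continuum model of acetonitrile; the methoxy member's is the lower by 1.2 kcal/mol. From the gas phase to the conductor-like model of acetonitrile the ethyl member's barrier moves by +0.1 kcal/mol and the methoxy member's by +0.1 kcal/mol; the gap, the methoxy member's barrier less the ethyl member's, stays at -1.2 kcal/mol: unchanged to the tenth. For the 416 pairs counted in this class, which 385 reactions make up, barriers move by 1.7 kcal/mol in the median, gaps by 0.1 kcal/mol, each taken without its sign; in eight of ten pairs the gap moves by 0.3 kcal/mol at most; the order that is called in the gas phase, in 71 pairs, stands in the conductor-like model of acetonitrile in 44, is turned round in none and is too close to call in 27; this pair is one of those counted. Where a further pair of the class comes in, the gap in the conductor-like model of acetonitrile is usually found within 0.3 kcal/mol of the gap in the gas phase; the barriers themselves move at least twice as far: 1.7 kcal/mol in the median against 0.1 kcal/mol; these numbers are on the change of medium alone, not on how true the continuum model is. Worked on this pair: a move of 0.0 kcal/mol, within the allowance of 0.3 kcal/mol; the pair's order holds: the methoxy member has the lower barrier in the gas phase and in the conductor-like model of acetonitrile.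

How often such an estimate holds was counted on some computed cases of the class; for further cases it may hold less often.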